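Two bonds have to be made in `Cl[C:3]1=[CH:8]C[CH:4]=[CH:7]1.C/[N:2]=[CH:9]/c1ccncc1>>C[N:2]1[C@H:8]2C[C@H:4]([CH:7]=[C:3]2Cl)[C@H:9]1c1ccncc1`: C4-C9 and C8-N2. No bond breaks outright on our board, yet C4-C7 drops to a single bond, C3-C8 drops to a single bond and C9-N2 drops to a single bond, while C7-C3 rises to a double bond. The step drawn here, read from left to right, is a hetero-Diels-Alder reaction of a diene with a heterodienophile.

Let us read the partners. The five-membered ring carries chlorine on C3, and a methylene links C4 and C8, the two ring carbons that take up the new bonds. C9 carries the pyridine ring and N2 carries the methyl group. In the product, C4 and C8 are joined three ways: through the methylene, through C7 and C3, and through C9 and N2.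

We optimise the saddle point and the minima on both sides at B3LYP-D3(BJ)/def2-SVP, and every other level we meet today is a single point on those geometries. At the saddle point the reacting atoms C4, C9, N2, C8, C3 and C7 form a ring, and the shape is exo. How high does that saddle point stand? What does the whole step release? And how far do those numbers differ from level to level?

Here the level is B3LYP-D3(BJ)/def2-SVP in the gas phase, energies are told in electronic energy and a barrier is measured from the separated molecules, save where something else is named. Our starting point is a barrier of 16.3 kcal/mol in electronic energy above the separated molecules at B3LYP-D3(BJ)/def2-SVP in the gas phase. For the whole step we have a reaction energy of -17.2 kcal/mol in electronic energy between the separate, relaxed molecules of the two sides at B3LYP-D3(BJ)/def2-SVP in the gas phase.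

Now we change the basis set alone. On the same structures we write down a barrier of 21.2 kcal/mol in electronic energy above the separated molecules at B3LYP-D3(BJ)/def2-TZVP//B3LYP-D3(BJ)/def2-SVP in the gas phase. The whole step comes to a reaction energy of -9.5 kcal/mol in electronic energy between the separate, relaxed molecules of the two sides at B3LYP-D3(BJ)/def2-TZVP//B3LYP-D3(BJ)/def2-SVP in the gas phase. With B3LYP-D3(BJ)/def2-SVP as the reference, B3LYP-D3(BJ)/def2-TZVP//B3LYP-D3(BJ)/def2-SVP gives a barrier, counted from the separated molecules, that is 4.9 kcal/mol higher, in electronic energy in the gas phase.

Next comes a different functional on that same basis set. Here the board carries a barrier of 21.7 kcal/mol in electronic energy above the separated molecules at M06-2X/def2-TZVP//B3LYP-D3(BJ)/def2-SVP in the gas phase. Beside it we note a reaction energy of -16.3 kcal/mol in electronic energy between the separate, relaxed molecules of the two sides at M06-2X/def2-TZVP//B3LYP-D3(BJ)/def2-SVP in the gas phase. With B3LYP-D3(BJ)/def2-SVP as the reference, M06-2X/def2-TZVP//B3LYP-D3(BJ)/def2-SVP gives a barrier, counted from the separated molecules, that is 5.4 kcal/mol higher, in electronic energy in the gas phase.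

Two further functionals remain, both back on the basis set of the optimisation. We begin with a barrier of 13.5 kcal/mol in electronic energy above the separated molecules at PBE0-D3(BJ)/def2-SVP//B3LYP-D3(BJ)/def2-SVP in the gas phase. For the step as a whole, that single point has a reaction energy of -26.8 kcal/mol in electronic energy between the separate, relaxed molecules of the two sides at PBE0-D3(BJ)/def2-SVP//B3LYP-D3(BJ)/def2-SVP in the gas phase. With B3LYP-D3(BJ)/def2-SVP as the reference, PBE0-D3(BJ)/def2-SVP//B3LYP-D3(BJ)/def2-SVP gives a barrier, counted from the separated molecules, that is 2.8 kcal/mol lower, in electronic energy in the gas phase.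

The last entry on our board is a barrier of 20.1 kcal/mol in electronic energy above the separated molecules at ωB97X-D/def2-SVP//B3LYP-D3(BJ)/def2-SVP in the gas phase. Its partner for the whole step is a reaction energy of -24.2 kcal/mol in electronic energy between the separate, relaxed molecules of the two sides at ωB97X-D/def2-SVP//B3LYP-D3(BJ)/def2-SVP in the gas phase. With B3LYP-D3(BJ)/def2-SVP as the reference, ωB97X-D/def2-SVP//B3LYP-D3(BJ)/def2-SVP gives a barrier, counted from the separated molecules, that is 3.8 kcal/mol higher, in electronic energy in the gas phase.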